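`Cl[C:6](=[CH2:4])[CH:3]=[O:1].C1C[CH:9]=[CH:7]1>>Cl[C:6]1=[CH:3][O:1][C@@H:9]2CC[C@@H:7]2[CH2:4]1`

`F[C:6](=[CH2:4])[CH:3]=[O:1].C1C[CH:9]=[CH:7]1>>F[C:6]1=[CH:3][O:1][C@@H:9]2CC[C@@H:7]2[CH2:4]1`

One class holds both reactions shown: taken from left to right as drawn, either one is a hetero-Diels-Alder reaction of a heterodiene with an alkene.

Chlorine on C6 in the chloro member, fluorine on C6 in the fluoro member: that is the single change between the two structures. The left-hand side of each reaction holds two separate molecules. One is an open-chain aldehyde with its carbonyl group C3-O1 attached to C6, and C6 carries the methylene end C4 through a double bond. The other is cyclobutene, with C7-C9 as its double bond. The right-hand side holds one molecule, in which a six-membered ring of O1, C3, C6, C4, C7 and C9 is fused to the four-membered ring. C4-C7 forms and O1-C9 forms. C4-C6, C3-O1 and C7-C9 each drop to a single bond, and C6-C3 rises to a double bond. On both sides the halogen sits directly on C6, an atom whose bonds change.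

The four reaction energies are electronic energies, computed at B3LYP-D3(BJ)/def2-SVP; for both members the reaction energy is taken between the separate, relaxed molecules of the two sides, right-hand side less left-hand side; lower means further towards the negative; at 1.0 kcal/mol or less apart, two reaction energies are too close to call; structures are not part of the comparison: reactants and products are the gas-phase ones in both media.

In the gas phase the reaction energy of the chloro member is -38.0 kcal/mol and that of the fluoro member -35.1 kcal/mol, so that the chloro member lies 2.9 kcal/mol lower.

The chloro member's reaction energy in a conductor-like polarizable continuum model of acetonitrile amounts to -36.7 kcal/mol, the fluoro member's to -33.8 kcal/mol: a difference of 2.9 kcal/mol, and the chloro member lies lower.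

The difference, the fluoro member's reaction energy less the chloro member's, is what a formal exchange would cost or give: the fluoro member's reaction forwards together with the chloro member's backwards.

From the gas phase to the conductor-like model of acetonitrile, +1.3 kcal/mol is the shift of the chloro member's reaction energy and +1.3 kcal/mol that of the fluoro member's; the difference is +2.9 kcal/mol both times: unchanged to the tenth.

In this class, where 112 pairs of 141 reactions are counted, 0.6 kcal/mol is the median size of a difference's change, 2.4 kcal/mol that of a reaction energy's shift; in eight pairs out of ten the change is 1.3 kcal/mol or less; a lower member is named in the gas phase in 76 pairs; in the conductor-like model of acetonitrile that member stays lower in 73, gives way in none, and the call is too close in 3; that count includes this pair.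

Given a further pair from this class, the difference in the conductor-like model of acetonitrile can be put equal to the one in the gas phase, a rule that is off by 1.3 kcal/mol or less eight times out of ten; the ranking is kept in 73 of 76 ranked pairs; the 0.6 kcal/mol of a difference compares with 2.4 kcal/mol for a reaction energy on its own: at least double; the accuracy of the continuum model is not what these counts test.

In this pair the difference is the same to the tenth at both settings, within the rule's 1.3 kcal/mol; the chloro member stays the lower member, in the gas phase and in the conductor-like model of acetonitrile.

How often such an estimate holds was counted on some computed cases of the class; for further cases it may hold less often.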